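`CC(C)(C)[N+:8](=[CH2:5])[O-:2].FC(F)(F)C(F)(F)[CH:9]=[CH2:3]`

Start with the ring of five atoms in which the bonds change: C5, N8, O2, C9 and C3. You will find three of them in one molecule and two in the other. Here is the reaction as drawn: `CC(C)(C)[N+:8](=[CH2:5])[O-:2].FC(F)(F)C(F)(F)[CH:9]=[CH2:3]>>CC(C)(C)[N:8]1[CH2:5][CH2:3][C@H:9](C(F)(F)C(F)(F)F)[O:2]1`. As drawn, from left to right, this step is a 1,3-dipolar cycloaddition of a nitrone to an alkene.

Take the molecule on the left, `[CH2:5]=[N+:8]([O-:2])C(C)(C)C`, and read it with me. N8 carries a tert-butyl group and a positive formal charge, O2 is singly bonded to N8 and carries the negative formal charge, and C5 is a methylene end joined to N8 by a double bond. Now take its partner, `[CH2:3]=[CH:9]C(F)(F)C(F)(F)F`: C9 bears the pentafluoroethyl group and is joined by a double bond to C3, which is also a methylene end. On the right of the arrow you find `CC(C)(C)[N:8]1[CH2:5][CH2:3][C@H:9](C(F)(F)C(F)(F)F)[O:2]1`, a saturated ring of five atoms, with N8 joined to C5, C5 to C3, C3 to C9, C9 to O2 and O2 back to N8. The formal charges are gone, the tert-butyl group stays on N8, and the pentafluoroethyl group stays on C9, which is now a stereocentre as drawn.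

Now you can read off what has to change. Two bonds form, C5-C3 and O2-C9. C5-N8 drops to a single bond, and C3-C9 drops to a single bond. Notice the pairing: O2 goes to C9, the carbon that bears the pentafluoroethyl group, and C5 goes to C3. This path is the exo one, taken with the pentafluoroethyl group as the reference group.

You need two conventions before any number comes. Unless the sentence names something else, read every energy as electronic energy at B3LYP-D3(BJ)/def2-SVP in the gas phase and every barrier as measured from the complex of the two partners. By bond order is meant the Wiberg bond order in the IAO basis, by charge the IAO charge.

Now look at the distance between C5 and C3, and at the one between O2 and C9. Once 1% of the stretch of the path in which the bonds change lies behind, the electronic energy at B3LYP-D3(BJ)/def2-SVP in the gas phase has come to 4.2 kcal/mol above the complex of the two partners; C5-C3 measures 2.78 Å (bond order 0.07), O2-C9 measures 2.56 Å (0.07).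

Keep those same atoms in view as you walk on. Where does the transition state lie? The transition state is reached at 50% of the stretch of the path in which the bonds change. How high is the barrier there? The calculation gives a barrier of 11.8 kcal/mol at B3LYP-D3(BJ)/def2-SVP in the gas phase, in electronic energy, above the complex of the two partners. Beside it stands a barrier of 15.3 kcal/mol at ωB97M-V/def2-TZVP//B3LYP-D3(BJ)/def2-SVP in the gas phase, in electronic energy, above the complex of the two partners. How far have the two forming bonds come at that saddle point? Early or late is judged here by the bond orders: on average the two forming bonds have come 39% of their way at the transition state (early under 40%, late over 60%), which makes it early; the place on the way, in per cent of the stretch, is a second measure. Along the path the bonds change in one stage.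

Now walk on to the other side of the transition state. Look again at C5-C3 and O2-C9. Once 99% of the stretch of the path in which the bonds change lies behind, the electronic energy at B3LYP-D3(BJ)/def2-SVP in the gas phase has come to 15.0 kcal/mol below the complex of the two partners; C5-C3 measures 1.56 Å (bond order 0.96), O2-C9 measures 1.57 Å (0.88). From the point at 99% of that stretch the energy has 9.0 kcal/mol yet to fall to the minimum at the product end of the path. For the whole step, the calculation gives a reaction energy of -24.0 kcal/mol at B3LYP-D3(BJ)/def2-SVP in the gas phase, in electronic energy, between the minima at the two ends of the path.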